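Notes to self, drawing only: `COC(=O)[N-:6][N+:8](C)=[CH2:7].c1ccc([C:5]#[CH:4])nc1>>COC(=O)[N:6]1[N:8](C)[CH2:7][CH:4]=[C:5]1c1ccccn1`. N6 carries the negative charge and a methoxycarbonyl group, attached through its carbonyl carbon. N8, its direct neighbour, carries the positive charge and a methyl group, and a double bond joins it to C7, a methylene end with two hydrogens and no other substituent. Those three atoms make a chain, C7, N8, N6, with the methylene at one end and the nitrogen bearing the carbonyl group at the other. The partner molecule is a pyridine with an ethynyl group on the ring carbon next to the ring nitrogen. In that triple bond, C5 is the carbon attached to the pyridine ring and C4 is the terminal carbon, holding one hydrogen. The ends of the chain add across the triple bond: C7-C4 forms between the methylene end and the terminal carbon, and N6-C5 forms between the nitrogen end and the carbon bearing the pyridine ring. C7-N8 drops to a single bond, and C4-C5 goes from triple to double. The product is neutral as drawn and holds a new five-membered ring. In it, C7 bears two hydrogens, C4 one hydrogen and C5 the pyridine ring.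

A card (the numbers of one class's reactions, counted together) of this reaction's class rests on 42 reactions that we have computed ourselves; each is, as drawn, a 1,3-dipolar cycloaddition of an azomethine imine to an alkyne; these reactions all pair an azomethine imine with a terminal alkyne; the card takes, of each reaction, the path that bonds the substituted carbon of the alkyne to the nitrogen end of the dipole. The level is ωB97M-V/def2-TZVP//B3LYP-D3(BJ)/def2-SVP in the gas phase, the energies are electronic, and a barrier counts from the separated molecules. The card's barriers: median 9.9 kcal/mol; eight in ten from 4.4 kcal/mol to 13.3 kcal/mol. With each member left out in turn, the median of the others misses its barrier by 2.7 kcal/mol on the mean and comes within two kcal/mol for 43% of them. For this reaction, left out of the count, the card says 10.0 kcal/mol. For this reaction the calculation gives a barrier of 4.3 kcal/mol. Of the card's barriers eight in ten fill a range, and this one lies at its lower edge, within 0.1 kcal/mol of that end. The estimate came out 5.7 kcal/mol too high, a miss larger than the card's mean error of 2.7 kcal/mol. At the saddle point, the card has C7-C4 between 2.05 Å and 2.28 Å in eight of ten reactions and estimates 2.15 Å; calculated: 2.16 Å; the card has N6-C5 between 2.39 Å and 2.62 Å in eight of ten reactions and estimates 2.50 Å; calculated: 2.48 Å.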